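On the left of `O=C1CC/[N+:8](=[CH:9]\c2ccc(Br)cc2)[N-:1]1.[CH2:7]=[O:3]>>O=C1CC[N:8]2[C@H:9](c3ccc(Br)cc3)[O:3][CH2:7][N:1]12`, N1 carries a negative formal charge and is bonded to the ring carbonyl carbon, while N8 carries a positive formal charge and is doubly bonded to C9. C9 bears a bromophenyl group and one hydrogen. In the other molecule, C7 carries two hydrogens and is doubly bonded to O3. Partner A is `O=C1CC/[N+:8](=[CH:9]\c2ccc(Br)cc2)[N-:1]1`, which bears N1, N8 and C9, and partner B is `[CH2:7]=[O:3]`, which bears O3 and C7.

As drawn, from left to right, this step is a 1,3-dipolar cycloaddition of an azomethine imine to a carbonyl group.

Two bonds form, C9-O3 and N1-C7. C9-N8 drops to a single bond, and O3-C7 drops to a single bond. The drawn product holds two fused five-membered rings. The drawing leaves open what the saddle point between these structures looks like, and which way charge moves on the way there.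

Bond orders are Wiberg bond orders in the IAO basis and charges are IAO charges, at B3LYP-D3(BJ)/def2-SVP.

How long are the two new bonds at the transition state, and how far has each come? The saddle point shows 2.08 Å for C9-O3 and 1.83 Å for N1-C7 at the transition state. In terms of bonding, the bond order of C9-O3 at the transition state, 0.29, is smaller than that of N1-C7, 0.55. As for progress, C9-O3 stands at 30% of its change in bond order at the transition state, and N1-C7 stands at 55% of its change in bond order. The two forming bonds have made 42% of their change in bond order on average, with a synchronicity of 0.72 at the transition state.

And what remains of the two drawn double bonds at that point? The same structure holds C9-N8 with a bond order of 1.43 at the transition state and O3-C7 with a bond order of 1.41.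

Where does this structure lie between the two ends of the path? The transition state is central, and along the path the bonds change in one stage.

Which partner gives electrons as the two molecules meet? Partner A has given up 0.24 e of charge at the transition state, and partner B has taken up 0.24 e of charge at the transition state. On partner B, the path has O3 with a charge of -0.40 e at the reactant end of the path and O3 with a charge of -0.53 e at the transition state. On partner A, it has N1 with a charge of -0.36 e at the reactant end of the path and N1 with a charge of -0.25 e at the transition state.

Now the energies. Unless the sentence names something else, read every energy as electronic energy at ωB97M-V/def2-TZVP on geometries from B3LYP-D3(BJ)/def2-SVP in the gas phase and every barrier as measured from the complex of the two partners.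

How high is the climb to this saddle point? The calculation gives a barrier of 7.4 kcal/mol above the complex of the two partners, in electronic energy at ωB97M-V/def2-TZVP//B3LYP-D3(BJ)/def2-SVP in the gas phase.

Where does the step end? The path closes with a -25.2 kcal/mol reaction energy between the minima at the two ends of the path, in electronic energy at ωB97M-V/def2-TZVP//B3LYP-D3(BJ)/def2-SVP in the gas phase.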